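At the reactant end of the path stand the two molecules on the left of this reaction, every bond still as drawn: `FC(F)[C:3]#[N+:1][S-:9].O=C/[CH:8]=[CH:7]/c1ccco1>>O=C[C@@H:8]1[S:9][N:1]=[C:3](C(F)F)[C@H:7]1c1ccco1`.

As drawn, from left to right, this step is a 1,3-dipolar cycloaddition of a nitrile sulfide to an alkene.

What do the structures show? In the nitrile sulfide a difluoromethyl group sits on C3, C3 is triply bonded to N1, and N1 carries S9. N1 bears the formal positive charge and S9 the formal negative one. In the alkene, C8 carries the aldehyde group, C7 carries the furan ring, and the two carbons share the double bond.

Which bonds must change? Two bonds form, and both C3-C7 and S9-C8 are new on the right. C7-C8 drops to a single bond. C3-N1, triple on the left, is double on the right. The sulfur end of the nitrile sulfide therefore meets the carbon that bears the aldehyde group, and C3 meets the carbon that bears the furan ring.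

The product holds a five-membered ring. It runs through S9, N1, C3, C7 and C8, and the difluoromethyl group, the furan ring and the aldehyde group remain on C3, C7 and C8. As drawn, the product has no formal charges, and C7 and C8 are stereocentres.

For the numbers from here on, the level is B3LYP-D3(BJ)/def2-SVP in the gas phase and the energies are given in electronic energy, unless something else is named; a barrier is counted from the complex of the two partners; the charges are IAO charges and the bond orders are of Wiberg's kind, in the IAO basis.

The atoms to watch on the way are C3 with C7, and S9 with C8. 26% into the stretch of the path in which the bonds change, the electronic energy at B3LYP-D3(BJ)/def2-SVP in the gas phase stands at 7.7 kcal/mol above the complex of the two partners; C3-C7 is 2.25 Å long (bond order 0.23), S9-C8 is 2.81 Å long (0.16).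

Where does the transition state lie? The transition state lies at 33% of the stretch of the path in which the bonds change, and judged by how far the bond changes have come, the transition state is early.

How high does it stand? In the calculation the climb comes out as an 8.2 kcal/mol barrier in electronic energy above the complex of the two partners at B3LYP-D3(BJ)/def2-SVP in the gas phase. Beside it stands a 9.5 kcal/mol barrier in electronic energy above the complex of the two partners at ωB97M-V/def2-TZVP//B3LYP-D3(BJ)/def2-SVP in the gas phase.

Do C3-C7 and S9-C8 change together or one after the other? C3-C7 reaches half of its change at 43% of the stretch of the path in which the bonds change, and S9-C8 reaches half of its change at 54% of that stretch.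

In how many stages does the whole change run? Along the path the bonds change in one stage.

The next point to look at concerns the same four atoms: C3, C7, S9 and C8. 50% into the stretch of the path in which the bonds change, the electronic energy at B3LYP-D3(BJ)/def2-SVP in the gas phase stands at 4.1 kcal/mol above the complex of the two partners; C3-C7 is 1.90 Å long (bond order 0.61), S9-C8 is 2.63 Å long (0.42).

At 50% of that stretch the path is not yet at its end: the energy there lies 36.3 kcal/mol above the minimum at the product end of the path. The calculation gives a -32.2 kcal/mol reaction energy in electronic energy between the minima at the two ends of the path at B3LYP-D3(BJ)/def2-SVP in the gas phase. B3LYP-D3(BJ)/def2-SVP puts this step's reaction energy too high: on the same geometries ωB97M-V/def2-TZVP gives -46.0 kcal/mol.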